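`C[C:4](=O)[O:1]/[CH:6]=[C:2](/Oc1ccccc1)[C:8](C)=[O:9]`

O9-C4 has to be made and O1-C4 has to be broken in `C[C:4](=O)[O:1]/[CH:6]=[C:2](/Oc1ccccc1)[C:8](C)=[O:9]>>C[C:4](=O)[O:9]/[C:8](C)=[C:2](/Oc1ccccc1)[CH:6]=[O:1]`: what happens to the rest of the molecule, and what barrier does this step have?

As drawn, from left to right, this step is a 1,5-shift of an acyl group between the two oxygens of an enol ester of a 1,3-dicarbonyl compound.

Let us take the reactant slowly. It is an enol ester that also carries a ketone. C4 is the carbonyl carbon of an acetyl group: it bears a methyl group and a doubly bonded oxygen, and its third bond runs to O1. O1 is joined in turn to C6, a carbon with one hydrogen, and C6 is doubly bonded to C2. C2 carries a phenoxy group through its oxygen, and its remaining bond runs to C8. C8 is the ketone carbon, with a methyl group and a double bond to O9. The chain O1, C6, C2, C8, O9 therefore links the two oxygens, and the acetyl group stands on its O1 end.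

Now the changes. O9-C4 forms and O1-C4 breaks, and the acetyl group stays whole, with its methyl group and its carbonyl oxygen. Along the chain, C2-C6 drops to a single bond and C8-C2 rises to a double bond. O9-C8 drops to a single bond and C6-O1 rises to a double bond. The phenoxy group stays on C2.

The product is an isomer of the reactant. It is an aldehyde, with C6 as the carbonyl carbon and O1 as its oxygen, and it is a new enol ester, in which C8 bears the acetylated O9 and its methyl group.

Geometries from B3LYP-D3(BJ)/def2-SVP; on them electronic energies in the gas phase, barriers from the reactant at its lowest located minimum.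

14.6 kcal/mol at B3LYP-D3(BJ)/def2-SVP, 14.4 kcal/mol at B3LYP-D3(BJ)/def2-TZVP: this step's barrier moves by -0.2 kcal/mol between the two.

Of its class 160 steps are computed alike: for them that move has a median of -0.1 kcal/mol, and eight of ten lie between -0.5 kcal/mol and +0.7 kcal/mol: this step lies inside that span.

Between B3LYP-D3(BJ)/def2-SVP and B3LYP-D3(BJ)/def2-TZVP the class's median move is small, -0.1 kcal/mol: on a next step of this class computed alike it is the allowance that counts: 0.8 kcal/mol around the barrier at B3LYP-D3(BJ)/def2-SVP with the median added, as in eight of ten or more of these steps.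

This step's own sum, 14.5 kcal/mol, misses its barrier at B3LYP-D3(BJ)/def2-TZVP by 0.1 kcal/mol: within the allowance.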